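`C[C:5]1=[C:3](c2cccc(C#N)c2)[CH2:4]S[CH2:8]1>>C[c:5]1[c:3](-c2cccc(C#N)c2)[cH:4]s[cH:8]1.[H][H]`

`CC(C)C[C:3]1=[C:5](C)[CH2:8]S[CH2:4]1>>CC(C)C[c:3]1[c:5](C)[cH:8]s[cH:4]1.[H][H]`

Read from left to right, both reactions drawn here are of one class: each is a loss of dihydrogen from a five-membered ring (a 1,4-elimination across the ring).

The ring is the same in the 3-cyanophenyl member and the isobutyl member: five atoms, one sulfur and four carbons. Sulfur sits between two methylene carbons, C4 and C8, and the other two carbons, C3 and C5, share the ring's double bond. C3 is joined to C4, C5 is joined to C8, and C5 carries a methyl group in both molecules. The bond changes are also the same in both. The H4-C4 bond breaks, the C8-H8 bond breaks, and the new H4-H8 bond forms, so one hydrogen from each carbon flanking the sulfur leaves in a molecule of dihydrogen. In the ring, C4-C3 rises to a double bond, C5-C8 rises to a double bond, and C3-C5 drops to a single bond. The one group that is changed stands on C3: a 3-cyanophenyl group in the 3-cyanophenyl member, an isobutyl group in the isobutyl member. C3 is directly bonded to C4, which gives up H4, and the bond from C3 to the group itself neither forms nor breaks. The products are dihydrogen and a thiophene carrying the methyl group on C5 and the changed group on the neighbouring C3.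

Gaps of 1.0 kcal/mol or less are left uncalled; every barrier below is an electronic energy in the gas phase; the zero of both barriers is the reactant at its lowest located minimum; no structure is optimised anew for either level: the geometries are those of B3LYP-D3(BJ)/def2-SVP. The 3-cyanophenyl member comes to a barrier of 63.7 kcal/mol at M06-2X/def2-TZVP, the isobutyl member to one of 64.9 kcal/mol; the gap is 1.2 kcal/mol, and the lower barrier is the 3-cyanophenyl member's. At ωB97M-V/def2-TZVP the barrier is 62.8 kcal/mol for the 3-cyanophenyl member and 63.7 kcal/mol for the isobutyl member: the two lie 0.9 kcal/mol apart, too close to call. Set against M06-2X/def2-TZVP, ωB97M-V/def2-TZVP moves the 3-cyanophenyl member's barrier by -0.9 kcal/mol and the isobutyl member's by -1.2 kcal/mol; the isobutyl member's barrier less the 3-cyanophenyl member's makes a gap of +1.2 kcal/mol before the change and of +0.9 kcal/mol after, a move of 0.3 kcal/mol. Taking the counted pairs of the class together, 245 pairs of 213 reactions, a gap moves by 0.1 kcal/mol in the median where a barrier moves by 1.1 kcal/mol (sizes alone), and by 0.2 kcal/mol or less in eight pairs of ten; of the 90 pairs whose gap is called at M06-2X/def2-TZVP, the order at ωB97M-V/def2-TZVP is the same in 78, the reverse in none and too close to call in 12; the count takes in this pair too. As for a further pair of this class, the gap at M06-2X/def2-TZVP carries over to ωB97M-V/def2-TZVP as it is, within 0.2 kcal/mol in eight cases of ten; against a gap's 0.1 kcal/mol, a barrier's own median move is 1.1 kcal/mol: twice as much or more; these numbers are on the change of level alone, not on how true either level is. Here the gap moves by 0.3 kcal/mol, which is beyond the allowance of 0.2 kcal/mol; the order of the two is called at M06-2X/def2-TZVP and too close to call at ωB97M-V/def2-TZVP.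

How often such an estimate holds was counted on some computed cases of the class; for further cases it may hold less often.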